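Which groups sit on and next to the reacting atoms in `C1CCC(C[C@:7]2([Cl:6])[N:3]=[N:2]2)C1>>C1CCC(C[C:7][Cl:6])C1.[N:3]#[N:2]`? The carbon C7 carries two groups outside its ring: the chlorine atom Cl6 and a methylene group. The carbon of that methylene group is the neighbour of C7 along the chain, and it is joined in turn to a cyclopentyl group, which therefore stands one carbon away from C7. C7 itself carries no hydrogen. The nitrogen atoms N2 and N3 carry no group at all: each is joined to C7 and to the other nitrogen, and to nothing else.

What rings does the molecule on the left hold? It has a three-membered ring of one carbon and two nitrogen atoms, with a double bond between the nitrogens, and a five-membered ring of carbon atoms. The cyclopentyl group keeps all of its bonds across the arrow, and so does the methylene group.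

The step drawn here, read from left to right, is a loss of dinitrogen from a diazirine to a carbene.

Which bonds break, and what do the two fragments look like? C7-N3 breaks and C7-N2 breaks. No new bond is drawn between atoms that were apart on the left. The two nitrogen atoms leave as `[N:3]#[N:2]`, still bonded to each other, and the N3-N2 bond is drawn double on the left and triple on the right. What stays behind is `C1CCC(C[C:7][Cl:6])C1`, in which Cl6 is still on C7 and the methylene group is still on C7.

How does the count of neighbours at the reacting carbon compare across the arrow? C7 is joined to four atoms on the left: N2, N3, Cl6 and the methylene carbon. On the right it is joined to two: Cl6 and the methylene carbon. One molecule on the left gives two molecules on the right.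

How do the two breaking bonds stand as drawn? Each is a single bond from C7 to a nitrogen of the ring, and each of these nitrogens has C7 and the other nitrogen as its neighbours.

Counted from the minimum at the reactant end of the path, the energies are electronic, at B3LYP-D3(BJ)/def2-SVP in the gas phase; how far a bond has come is measured by the share made of its change in Wiberg bond order from end to end of the path. The barrier comes to 34.7 kcal/mol, the reaction energy to +12.1 kcal/mol. The saddle point has C7-N3 at 1.76 Å (bond order 0.64) and C7-N2 at 2.06 Å (bond order 0.52).

At the saddle point the two breaking bonds have come 41% of their way on the mean; its class, 54 steps computed alike, has a median of 37%, with eight of ten from 31% to 42%: this step lies at the upper edge of that span, within a point of its end. Of these steps the half with a reaction energy of +2.2 kcal/mol or under has its saddle points at a median of 35%, the other half at 41%: in this class the bonds have come less far at the saddle points of the steps with the lower reaction energies; this step is of the half with the higher reaction energies. Three classes computed alike, in the order of their median reaction energies, each with that median and with the median of how far the bonds have come at its saddle points: a Diels-Alder reaction, 3,898 steps: -35.0 kcal/mol, 35%; a transfer of two hydrogens from an amine borane to a carbonyl group, 151 steps: -16.4 kcal/mol, 38%; this step's class, 54 steps: +2.2 kcal/mol, 37%. A next step of this step's class has 6 points to allow for around the class's median: eight of ten or more of its steps keep within that; less far the lower that next step's reaction energy. At the more reliable ωB97M-V/def2-TZVP the median reaction energy for this step's class would be about -3 kcal/mol in place of +2.2 kcal/mol, so over half of the steps counted for it are downhill, not uphill.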